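Start with the groups, as drawn in `C[C:1]#[N+:8][N-:2][C:5](F)=[CH2:3]>>C[C:1]1=[N:8][N:2]=[C:5](F)[CH2:3]1`: a methyl group sits on C1, a fluorine sits on C5, and C3 is a methylene end carrying two hydrogens. The step drawn here, read from left to right, is a 1,5-electrocyclisation of an N-vinyl nitrile imine.

The reactant is an open chain of five atoms, running C1, N8, N2, C5, C3, with the methyl group and the fluorine as its two side groups. Neither nitrogen carries a substituent: N8 is bonded to C1 and N2, and N2 is bonded to N8 and C5. N8 has the formal plus charge and N2 has the formal minus charge. C1 is triply bonded to N8, and C5 is doubly bonded to C3. The fluorine therefore stands on the carbon between N2 and the methylene end. C1 and C3 are the two ends of the chain, and they share no bond in the reactant.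

One bond forms: C1-C3, joining those two ends. Nothing breaks outright, and the remaining changes are changes of bond order. C5-C3 drops to a single bond. N2-C5 rises to a double bond. C1-N8, triple as drawn in the reactant, is a double bond in the product. N2-N8 is drawn as a single bond on both sides.

New in the product is a five-membered ring with no formal charges, closed by C1-C3. C3 is the one ring atom bearing hydrogens, and it now links C1 and C5, which keep the methyl group and the fluorine.

Counted from the reactant at its lowest located minimum; in this class one molecule passes through the saddle point; all at B3LYP-D3(BJ)/def2-SVP in the gas phase, the geometries and harmonic frequencies too. Added here is the change in zero-point energy, the energy that a molecule's vibrations keep even at absolute zero. 19.1 kcal/mol in electronic energy, 18.6 kcal/mol with zero-point energy: a correction of -0.5 kcal/mol. 99 reactions of the class are counted: their median correction is -0.7 kcal/mol, and four of five run from -0.8 kcal/mol to -0.5 kcal/mol. Taking 0.7 kcal/mol off the electronic barrier of each of these reactions gave the one with zero-point energy to within 0.2 kcal/mol in at least four cases in five: the margin to keep. Here: 19.1 kcal/mol less 0.7 kcal/mol leaves 18.4 kcal/mol, against 18.6 kcal/mol computed: 0.2 kcal/mol apart, inside the margin.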